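Let us put on the board what the forecaster could see, and what not. It had the two drawn structures, the list of bonds that change, the level and the medium. It had no number of the calculation. The reactant is `CC[C@H:4]([C:8]#[CH:1])[OH:3]` and the product is `CC[CH:4]=[C:8]=[CH:1][OH:3]`; the whole step is `CC[C@H:4]([C:8]#[CH:1])[OH:3]>>CC[CH:4]=[C:8]=[CH:1][OH:3]`.

We read the drawing ourselves. In the reactant O3 is bonded to C4, and C4 carries an ethyl group and the alkyne carbon C8, which is triply bonded to the terminal carbon C1. In the product O3 is bonded to C1. C4-O3 breaks. O3-C1 forms. The drawn triple bond C8-C1 drops to a double bond, and C4-C8 rises to a double bond, which gives the allene. The reacting atoms O3, C4, C8 and C1 form a ring of four atoms at the transition state, and there is one molecule on each side.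

Now the forecast. The forecaster pictured the oxygen bridging both carbon termini with a partial bond to each. It reasoned that holding two carbons with one lone pair while the alkyne bends toward the allene would be electronically demanding. The forecaster thought that the ethyl group would stabilise some positive character on C4, and it thought that the oxygen would carry some anionic character. It judged that neither effect would be strong enough to make the shift easy, so it expected a barrier to suit. The forecaster reasoned that an allene should cost something against an alkyne, while oxygen on an unsaturated carbon should give something back. It therefore expected the two sides to lie close in energy and the transition state to be central. The two partial carbon-oxygen bonds should then be stretched to similar lengths, and the forecaster expected the breaking one to be the longer by a small margin.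

What does the saddle point look like? For comparison, the calculation gives C4-O3 at 1.42 Å in the reactant as the data set optimised it, and it gives O3-C1 at 1.37 Å in the product as the data set optimised it. At the saddle point it gives 1.64 Å for O3-C1 and 1.69 Å for C4-O3 at the transition state. The mode that belongs to this geometry appears as a single imaginary frequency of 392i cm-1.

How far has each bond come? A word on the measure before we use it: the bond orders are of Wiberg's kind, in the IAO basis and the charges are IAO charges, at B3LYP-D3(BJ)/def2-SVP on the data set's geometries. The two carbon-oxygen contacts show a bond order of 0.63 for O3-C1 at the transition state and a bond order of 0.62 for C4-O3. The carbon skeleton shows a bond order of 2.05 for C8-C1 and a bond order of 1.13 for C4-C8. As shares of the change: O3-C1 stands at 60% of its change in bond order, and C4-O3 stands at 36% of its change in bond order. On the average of these: the two forming and breaking bonds have made 48% of their change in bond order on average.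

And the charge on the bridge? On the oxygen the calculation gives -0.53 e on O3 in the reactant as the data set optimised it and -0.44 e on O3 at the transition state. The calculation thus makes the oxygen less negative than in the neutral alcohol, and does not bear out the guess of anionic character. On the carbinol carbon it gives 0.10 e on C4 in the reactant as the data set optimised it and 0.14 e on C4 at the transition state.

Now we need energies, and a convention for them: energies are given in electronic energy at ωB97X-D3/def2-TZVP in the gas phase, unless something else is named, and a barrier is counted from the reactant as the data set optimised it. The energies at ωB97X-D3/def2-TZVP are those of the data set of Grambow, Pattanaik and Green; the set checked that the motion of the imaginary mode fits the bonds that change and reports no path followed down from the saddle point; bond orders, charges and any energy named at B3LYP-D3(BJ)/def2-SVP are ours, on the data set's geometries. For the forward step the calculation gives a barrier of 68.0 kcal/mol in electronic energy at ωB97X-D3/def2-TZVP in the gas phase (above the reactant as the data set optimised it). Between the two sides it gives a reaction energy of -2.0 kcal/mol in electronic energy at ωB97X-D3/def2-TZVP in the gas phase (between the two sides as the data set optimised them). For the way back it gives a reverse barrier of 70.0 kcal/mol in electronic energy at ωB97X-D3/def2-TZVP in the gas phase (above the product as the data set optimised it).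

We go through the guesses item by item. On the height: the blind forecast of 52.0 kcal/mol for the barrier in electronic energy at ωB97X-D3/def2-TZVP in the gas phase (above the reactant as the data set optimised it) came out 16.0 kcal/mol too low. On where the saddle point stands: the blind forecast that the transition state would be central holds: the saddle point is central. On the new bond: the blind forecast of 2.00 Å for O3-C1 at the transition state came out 0.36 Å too long. On the old bond: the forecast of 2.08 Å for C4-O3 came out 0.39 Å too long.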